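`CC(C)C[C@@:5]1(C)[CH:6]=[CH:4][C:8]1=O`

C5 carries a methyl group and an isobutyl group, bears no hydrogen and is a stereocentre as drawn. Its two neighbours in the ring are C8, the carbonyl carbon, and C6, which holds one hydrogen. C6 is double-bonded to C4, which also holds one hydrogen and is joined to C8. Beside its oxygen, C8 carries no group of its own. The reactant is a four-membered ring with one double bond in it and a carbonyl group on it.

The step as drawn is `CC(C)C[C@@:5]1(C)[CH:6]=[CH:4][C:8]1=O>>CC(C)C/[C:5](C)=[CH:6]/[CH:4]=[C:8]=O`. Both sides hold the same atoms, and no partner joins or leaves.

As drawn, from left to right, this step is an electrocyclic ring opening of a cyclobutenone to a vinylketene.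

On the right, the four ring carbons stand in an open chain in the order C5, C6, C4, C8, and C8 carries the oxygen at its end. C5 keeps its methyl and isobutyl groups, and C6 and C4 keep their hydrogens. Drawn to break is C8-C5. In the drawing, C4-C6 drops to a single bond. C6-C5 rises to a double bond, and C8-C4 rises to a double bond.

The drawing shows the two ends of the step and gives no energies or lengths along the way. Those come from the calculation. The setting, unless another is named: electronic energy, B3LYP-D3(BJ)/def2-SVP, the gas phase; a barrier is measured from the minimum at the reactant end of the path. By bond order is meant the Wiberg bond order in the IAO basis.

The bond to watch along the path is C8-C5, the one drawn to break. How long is C8-C5 on the climb? 25% into the stretch of the path in which the bonds change, the electronic energy at B3LYP-D3(BJ)/def2-SVP in the gas phase stands at 17.6 kcal/mol above the minimum at the reactant end of the path; C8-C5 is 1.82 Å long (bond order 0.74).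

By which point of the stretch has C8-C5 made half of its change? C8-C5 has made half of its change by 52% of the stretch of the path in which the bonds change.

Where does the transition state lie? 57% of that stretch lies before the transition state. Judged by how far the bond change has come at the transition state, 56% (under 40% early, over 60% late), the transition state is central; the per cent of the stretch says where it lies on the way, which is another measure. The path runs in one stage.

How high is the barrier to breaking C8-C5? The calculation gives a 27.6 kcal/mol barrier at B3LYP-D3(BJ)/def2-SVP in the gas phase, in electronic energy, above the minimum at the reactant end of the path. Beside it stands a 30.5 kcal/mol barrier at ωB97M-V/def2-TZVP//B3LYP-D3(BJ)/def2-SVP in the gas phase, in electronic energy, above the minimum at the reactant end of the path.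

How long is C8-C5 at the transition state? 57% into the stretch of the path in which the bonds change, the electronic energy at B3LYP-D3(BJ)/def2-SVP in the gas phase stands at 27.6 kcal/mol above the minimum at the reactant end of the path; C8-C5 is 2.10 Å long (bond order 0.42).

The path goes on beyond the point at 57% of that stretch: the energy there is still 34.0 kcal/mol above the minimum at the product end of the path. The step comes out with a -6.4 kcal/mol reaction energy at B3LYP-D3(BJ)/def2-SVP in the gas phase, in electronic energy, between the minima at the two ends of the path.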